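`Cl[B:4](Cl)[CH2:2]/[CH:9]=[CH:1]/Oc1ccccc1>>Cl[B:4](Cl)[C@@H:1](Oc1ccccc1)[CH:9]=[CH2:2]`

`N#CC/[CH:1]=[CH:9]/[CH2:2][B:4](Cl)Cl>>N#CC[C@H:1]([CH:9]=[CH2:2])[B:4](Cl)Cl`

Read from left to right, both reactions drawn here are of one class: each is a 1,3-borotropic shift of an allylboron compound.

Both members keep the same frame. A boron atom, B4, carries two chlorine atoms and is bonded to C2, the methylene end of a three-carbon chain that runs C2, C9, C1, with the double bond between C9 and C1. The bond changes are the same in both reactions: B4-C1 forms and B4-C2 breaks in the same step, while C2-C9 rises to a double bond and C9-C1 drops to a single bond. The two chlorine atoms stay on boron throughout.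

The one group that differs stands on C1, the carbon that gains the bond to boron; C1 also carries one hydrogen. In the phenoxy member this group is an oxygen atom bonded to C1, with a phenyl ring on its far side. In the cyanomethyl member it is a methylene carbon bonded to C1 and bearing a cyano group, so the cyano carbon stands one atom away from C1.

Each product ends in a vinyl group, with C9 double-bonded to the methylene end C2. C1 now bears B4, hydrogen, C9 and the varied group, which makes it a stereocentre.

The zero of both barriers is the reactant at its lowest located minimum; the level and the medium stay the same throughout: B3LYP-D3(BJ)/def2-SVP, in the gas phase; which barrier is the lower is said only for gaps over 1.0 kcal/mol; both kinds of energy are computed on one set of geometries, optimised at B3LYP-D3(BJ)/def2-SVP, with the harmonic frequencies from there; a zero-point-corrected energy holds the electronic energy and the zero-point energy of the harmonic vibrations.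

For the phenoxy member the barrier in electronic energy is 27.1 kcal/mol, for the cyanomethyl member it is 24.7 kcal/mol: the cyanomethyl member has the lower barrier, by 2.4 kcal/mol.

In the zero-point-corrected energy, the phenoxy member has a barrier of 26.6 kcal/mol and the cyanomethyl member one of 24.7 kcal/mol; the cyanomethyl member's is the lower by 1.9 kcal/mol.

The phenoxy member's barrier moves by -0.5 kcal/mol from electronic energy to the zero-point-corrected energy, the cyanomethyl member's by 0.0 kcal/mol; the gap, the cyanomethyl member's barrier less the phenoxy member's, goes from -2.4 kcal/mol to -1.9 kcal/mol: a move of 0.5 kcal/mol.

Over 130 counted pairs, made of 95 reactions of this class, the sizes of the moves have these medians: 0.5 kcal/mol for a barrier, 0.3 kcal/mol for a gap; for eight of ten gaps the move is 0.6 kcal/mol or less; 88 of the pairs have a gap that is called in electronic energy: in the zero-point-corrected energy the order is kept in 72 of these, turned round in none and too close to call in 16; this pair is one of those counted.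

Should a further pair of this class come up, the gap in the zero-point-corrected energy is estimated as the gap in electronic energy, plus or minus 0.6 kcal/mol in eight cases of ten; a single barrier moves further, though by less than twice as much: 0.5 kcal/mol in the median against 0.3 kcal/mol; how true the harmonic treatment is lies outside these numbers.

With 0.5 kcal/mol, the move of this pair's gap lies within the allowance of 0.6 kcal/mol; the cyanomethyl member has the lower barrier in electronic energy and in the zero-point-corrected energy alike: the order holds.

How often such an estimate holds was counted on some computed cases of the class; for further cases it may hold less often.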